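A: Start with what is drawn. The reactant is `CC(=O)C[C@H](N)C(N)=O`, with labels `C[C:3](=O)[CH2:7][C@H:1](N)[C:8](N)=O`. C1 carries an amino group and the amide carbon C8. C7 is a methylene group that joins C1 to the ketone carbon C3, and C3 also bears a methyl group.

B: And the products?

A: They are `[CH2:7]=[CH:1]N` and `C[C:3](=O)[C:8](N)=O`. The amide carbon moves over to the ketone carbon: C8-C3 forms. C1-C8 breaks and C7-C3 breaks. C1-C7 rises to a double bond. The reacting atoms C1, C8, C3 and C7 form a ring of four atoms at the transition state.

B: What would one expect from that, with no numbers at hand?

A: The forecaster reasoned that exchanging sigma bonds within so small a ring should be costly. It reasoned that bond breaking would have to be paid for ahead of any return from bond making. So a very high barrier was expected.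

B: And the sequence?

A: The forecaster argued that the amino group could push electron density onto C1 as C1-C8 stretches. The forecaster pictured C8 as a nucleophilic carbon that the ketone carbon C3 should accept. It reasoned that C1-C8 should therefore change before C8-C3, and that C7-C3 would give way only afterwards. The forecaster pictured a breaking phase that would be followed by a distinct forming and fragmenting phase. It expected a transition state around the middle of the path.

B: Then let us walk the path. Conventions before anything else.

A: For everything that comes, the level is B3LYP-D3(BJ)/def2-SVP in the gas phase and the energies are given in electronic energy, unless something else is named; a barrier is counted from the minimum at the reactant end of the path. Also, bond orders are Wiberg bond orders in the IAO basis.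

B: Where do the three sigma bonds stand on the way up?

A: Look at the amide carbon between its old partner and its new one: at 24% of the stretch of the path in which the bonds change the electronic energy at B3LYP-D3(BJ)/def2-SVP in the gas phase is 50.7 kcal/mol above the minimum at the reactant end of the path, with C8-C3 at 2.23 Å (bond order 0.15), C1-C8 at 2.12 Å (0.50), C7-C3 at 1.53 Å (0.93).

B: How high is the top?

A: The calculation finds a barrier in electronic energy above the minimum at the reactant end of the path at B3LYP-D3(BJ)/def2-SVP in the gas phase that comes to 62.1 kcal/mol. Single points on the same geometries yield a barrier in electronic energy above the minimum at the reactant end of the path at ωB97M-V/def2-TZVP//B3LYP-D3(BJ)/def2-SVP in the gas phase that comes to 66.3 kcal/mol.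

B: Against the estimate?

A: On the height, the blind forecast of 60.0 kcal/mol for the barrier in electronic energy above the minimum at the reactant end of the path at B3LYP-D3(BJ)/def2-SVP in the gas phase lies 2.1 kcal/mol under the calculated value.

B: Where on the path does that top lie?

A: The transition state comes at 44% of the stretch of the path in which the bonds change. As to its position, the blind forecast that the transition state would be central holds: judged by how far the bond changes have come, the transition state is central.

B: Now the bond from the methylene carbon to the ketone carbon. How does it stand relative to the other two?

A: Along the path C1-C8 changes before C7-C3, and along the path C7-C3 lags behind C8-C3.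

B: What about the old and the new bond of C8?

A: The blind forecast that C1-C8 would change before C8-C3 along the path has the numbers leaning its way: they put C1-C8 ahead, though not by enough on every measure for a firm call.

B: Is there a separation into phases?

A: Regarding the course of the path, the forecast that the path would run in two stages does not hold: along the path the bonds change in one stage.

B: Then show me the product end, with the two fragments.

A: Look at the distances from C1 and C7 to the new dicarbonyl fragment: at 100% of the stretch of the path in which the bonds change the electronic energy at B3LYP-D3(BJ)/def2-SVP in the gas phase is 31.0 kcal/mol above the minimum at the reactant end of the path, with C8-C3 at 1.55 Å (bond order 0.88), C1-C8 at 2.76 Å (0.01), C7-C3 at 2.35 Å (0.14).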